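Problem. The reaction is `C[C@H:4](O)[C:1](=O)/[CH:7]=[CH:5]\N>>C[CH:4](O)[CH:5](N)[CH:7]=[C:1]=O`. How high is the barrier, and how long are the forming and the breaking carbon-carbon bonds at the transition state?

The RGD1 data set reports no path followed from this saddle point at a DFT level; it assigned the saddle point to this reaction with a trained classifier. The saddle point and the energies are the set's: electronic energies at B3LYP-D3/TZVP in the gas phase, each side as the set optimised it. Ours, at B3LYP-D3(BJ)/def2-SVP on the set's geometries, are the bond orders (Wiberg, IAO basis) and the IAO charges.

Solution. The drawn structures fix the bookkeeping. In the reactant C4, which bears a methyl and a hydroxyl group, is bonded to the carbonyl carbon C1. In the product it is bonded to C5, the carbon that carries the amino group. C4-C1 breaks and C4-C5 forms. C1-C7 rises to a double bond and C7-C5 drops to a single bond, which leaves C1 doubly bonded to both C7 and oxygen. No hydrogen changes place. The reacting atoms C4, C1, C7 and C5 form a ring of four atoms at the transition state.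

What kind of transition state would this be? The forecaster reasoned that the migrating carbon would have to keep some bonding to both ends of the three-carbon unit at once. It reasoned that bond order would be lost at the transition state, and that the product should be less stable than the reactant. The forecaster thought that the groups on C4, C5 and C1 could stabilise the charge or spin that develops, but it judged that this would not make the step easy. Both changing bonds were expected to be long and roughly alike, with the forming one expected to be slightly the longer.

For the climb the calculation gives a barrier of 69.3 kcal/mol above the reactant. On the barrier height: the blind forecast of 52.0 kcal/mol for the barrier lies 17.3 kcal/mol under the calculated value. The balance of the two sides comes out as a 14.1 kcal/mol reaction energy. For the way back the calculation gives a 55.2 kcal/mol reverse barrier above the product.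

The geometry of the four-membered ring comes next. On the forming bond: the blind forecast of 2.32 Å for C4-C5 at the transition state is 0.02 Å longer than the calculated value and counts as a hit. On the breaking bond: the forecast of 2.25 Å for C4-C1 is 0.06 Å longer than the calculated value and counts as a hit. The calculated bond orders show C4-C5 with a bond order of 0.31 and C4-C1 with a bond order of 0.35. In the unsaturated chain the calculation gives C1-C7 with a bond order of 1.56 and C7-C5 with a bond order of 1.10.

In short: a barrier of 69.3 kcal/mol above the reactant at B3LYP-D3/TZVP; C4-C5 at 2.30 Å and C4-C1 at 2.19 Å at the transition state.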